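Which bonds have to be made and which broken in `C=C[C:7](C(=O)OC)=[N+:9]=[N-:6].N#CC[C:5]#[CH:8]>>C=C[C@:7]1(C(=O)OC)[N:9]=[N:6][C:5](CC#N)=[CH:8]1`? You need C7-C8 and N6-C5, and both are new on the product side. As drawn, from left to right, this step is a 1,3-dipolar cycloaddition of a diazo compound to an alkyne.

What do you start from? On the left you have the diazo compound `C=C[C:7](=[N+:9]=[N-:6])C(=O)OC`. Its C7 carries a vinyl group and a methyl ester group and is double-bonded to N9, which bears the formal plus charge, while N6, at the end of the chain, bears the formal minus charge. Its partner is the alkyne `[CH:8]#[C:5]CC#N`, with a triple bond between C5 and C8. C8 is the terminal carbon with its hydrogen, and C5 carries a methylene group that ends in the cyano group. What is gone on the product side? As drawn, you see no link between two atoms cut: C7-N9 drops to a single bond, C8-C5 drops to a double bond, and both formal charges disappear. The product `C=C[C@@:7]1(C(=O)OC)[CH:8]=[C:5](CC#N)[N:6]=[N:9]1` is a neutral five-membered ring of three carbons and two nitrogens, closed through C7, N9, N6, C5 and C8. In it, C7 has four single bonds.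

One set of geometries, optimised at B3LYP-D3(BJ)/def2-SVP, serves both levels; electronic energies in the gas phase are used throughout; each reaction energy is taken between the separate, relaxed molecules of the two sides. At M06-2X/def2-TZVP this step's reaction energy is -39.8 kcal/mol; at ωB97M-V/def2-TZVP it is -46.0 kcal/mol, a shift of -6.2 kcal/mol. Among the 479 steps counted for this class, the shift has its median at -5.3 kcal/mol; -6.2 kcal/mol to -4.4 kcal/mol holds eight of ten; this step, one of those counted, lies at the lower end of that span. For a further step of this class, the class's rule gives that step's reaction energy at ωB97M-V/def2-TZVP as the one at M06-2X/def2-TZVP less 5.3 kcal/mol, with a margin of 0.9 kcal/mol (how far that span reaches from its median); the margin is on the shift between the two levels alone, not on how accurate either level is. Applied to this step, the rule turns -39.8 kcal/mol into -45.1 kcal/mol (less 5.3 kcal/mol); the calculation at ωB97M-V/def2-TZVP has -46.0 kcal/mol, a gap of 0.9 kcal/mol, inside the margin.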